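I have one saddle point and several levels of theory: how far does the barrier differ from level to level?

Let us start with what the drawing shows: `CC(=O)[N-:2][N+:8](C)=[CH2:6].FC(F)(F)OC[C:5]#[CH:4]>>CC(=O)[N:2]1[N:8](C)[CH2:6][CH:4]=[C:5]1COC(F)(F)F`. N2 carries an acetyl group and the formal negative charge. Next to it, N8 carries a methyl group and the formal positive charge, and it is double-bonded to C6, a methylene end. In the other molecule, C4 is the alkyne end that bears hydrogen, and C5 bears a methylene group linked through oxygen to a trifluoromethyl group.

As drawn, from left to right, this step is a 1,3-dipolar cycloaddition of an azomethine imine to an alkyne.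

Two bonds form, C6-C4 and N2-C5, while C6-N8 drops to a single bond and C4-C5 drops from a triple to a double bond. The ring of the product has five members, two of them nitrogen.

The saddle point and the minima on both sides were optimised at B3LYP-D3(BJ)/def2-SVP, and each other level is a single point on those geometries. Two questions stand open. What does each other level do to the barrier, counted against the geometry's own level? And what does each barrier then come to? One convention comes first: unless the sentence names something else, read every energy as electronic energy at B3LYP-D3(BJ)/def2-SVP in the gas phase and every barrier as measured from the separated molecules.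

Two of the other levels stay in the functional family of the geometry's own level and carry another basis set. For the first of the pair, going from B3LYP-D3(BJ)/def2-SVP to B3LYP/6-31G(d)//B3LYP-D3(BJ)/def2-SVP, in electronic energy in the gas phase, raises the barrier, counted from the separated molecules, by 8.6 kcal/mol (this shift includes the effect of dropping the dispersion correction). For the second, going from B3LYP-D3(BJ)/def2-SVP to B3LYP-D3(BJ)/6-31G(d)//B3LYP-D3(BJ)/def2-SVP, in electronic energy in the gas phase, moves the barrier, counted from the separated molecules, by 0.4 kcal/mol: the two values count as about the same.

Three levels remain, each with another functional and another basis set. Taking them in turn, going from B3LYP-D3(BJ)/def2-SVP to PBE0-D3(BJ)/def2-TZVP//B3LYP-D3(BJ)/def2-SVP, in electronic energy in the gas phase, raises the barrier, counted from the separated molecules, by 3.9 kcal/mol. Next, going from B3LYP-D3(BJ)/def2-SVP to ωB97M-V/def2-TZVP//B3LYP-D3(BJ)/def2-SVP, in electronic energy in the gas phase, raises the barrier, counted from the separated molecules, by 6.6 kcal/mol. And for the third, going from B3LYP-D3(BJ)/def2-SVP to ωB97X-D/def2-TZVP//B3LYP-D3(BJ)/def2-SVP, in electronic energy in the gas phase, raises the barrier, counted from the separated molecules, by 7.9 kcal/mol.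

With the shifts told, we can turn to the barriers themselves, in the same order of levels, with the geometry's own level at the head. With the saddle point and the minima on both sides kept as optimised at B3LYP-D3(BJ)/def2-SVP, the barrier in electronic energy above the separated molecules in the gas phase comes to 4.3 kcal/mol at B3LYP-D3(BJ)/def2-SVP, 12.9 kcal/mol at B3LYP/6-31G(d), 3.9 kcal/mol at B3LYP-D3(BJ)/6-31G(d), 8.2 kcal/mol at PBE0-D3(BJ)/def2-TZVP, 10.9 kcal/mol at ωB97M-V/def2-TZVP and 12.2 kcal/mol at ωB97X-D/def2-TZVP.

Now the reaction energies, in the same order of levels. What separates the two sides of the step at each one? The geometry's own level comes first, with a reaction energy of -68.9 kcal/mol at B3LYP-D3(BJ)/def2-SVP in the gas phase, in electronic energy, between the separate, relaxed molecules of the two sides. Next stands a reaction energy of -60.5 kcal/mol at B3LYP/6-31G(d)//B3LYP-D3(BJ)/def2-SVP in the gas phase, in electronic energy, between the separate, relaxed molecules of the two sides. Beside it comes a reaction energy of -68.8 kcal/mol at B3LYP-D3(BJ)/6-31G(d)//B3LYP-D3(BJ)/def2-SVP in the gas phase, in electronic energy, between the separate, relaxed molecules of the two sides. Then comes a reaction energy of -70.5 kcal/mol at PBE0-D3(BJ)/def2-TZVP//B3LYP-D3(BJ)/def2-SVP in the gas phase, in electronic energy, between the separate, relaxed molecules of the two sides. After that stands a reaction energy of -67.3 kcal/mol at ωB97M-V/def2-TZVP//B3LYP-D3(BJ)/def2-SVP in the gas phase, in electronic energy, between the separate, relaxed molecules of the two sides. The last of the six is a reaction energy of -67.2 kcal/mol at ωB97X-D/def2-TZVP//B3LYP-D3(BJ)/def2-SVP in the gas phase, in electronic energy, between the separate, relaxed molecules of the two sides.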